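The bonds that have to be made and broken stand in the labelled reaction `C[Si](C)(C)[N:5]=[N+:6]=[N-:3].C1CC1[CH:2]=[CH2:7]>>C[Si](C)(C)[N:5]1[N:6]=[N:3][CH2:7][C@H:2]1C1CC1`. As drawn, from left to right, this step is a 1,3-dipolar cycloaddition of an azide to an alkene. The azide `C[Si](C)(C)[N:5]=[N+:6]=[N-:3]` is trimethylsilyl azide: a silicon atom carrying three methyl groups is bonded to N5, which heads the chain of N5, N6 and N3. N6 carries a formal positive charge and the end atom N3 a formal negative charge. The alkene `C1CC1[CH:2]=[CH2:7]` is vinylcyclopropane: C2 bears one hydrogen and a cyclopropyl group, and it is double-bonded to C7, a methylene end. On the product side stands `C[Si](C)(C)[N:5]1[N:6]=[N:3][CH2:7][C@H:2]1C1CC1`, a single molecule with a five-membered ring made of N5, N6, N3, C7 and C2. Two new bonds join the reactants: N5-C2 forms at the carbon bearing the cyclopropyl group, and N3-C7 forms at the methylene end. Of the double bonds drawn on the reactant side, C2-C7 drops to a single bond and N5-N6 drops to a single bond. C2 bears four different groups in the product, hydrogen, the cyclopropyl group, N5 and C7, and is drawn with one defined configuration. The product structure carries no formal charges. Reaction energies are differences between the separate, relaxed molecules of the two sides; electronic energies in the gas phase are used throughout; the geometries come from B3LYP-D3(BJ)/def2-SVP and stay the same at both levels. The reaction energy of this step is -22.8 kcal/mol at B3LYP-D3(BJ)/def2-SVP, -16.2 kcal/mol at B3LYP-D3(BJ)/def2-TZVP: the reaction energy shifts by +6.6 kcal/mol. Over 636 counted steps of this class, shifts run from +6.1 kcal/mol to +8.1 kcal/mol in eight cases of ten, with a median of +6.8 kcal/mol; among those counted, this step lies inside that span. For a further step in this class, the reaction energy at B3LYP-D3(BJ)/def2-TZVP is estimated as the one at B3LYP-D3(BJ)/def2-SVP plus 6.8 kcal/mol, with a margin of 1.3 kcal/mol, as far as that span reaches from the median; that margin is on the change of level alone. For this step the rule yields -22.8 kcal/mol plus 6.8 kcal/mol, that is -16.0 kcal/mol; at B3LYP-D3(BJ)/def2-TZVP the calculation gives -16.2 kcal/mol; 0.2 kcal/mol apart, inside the margin.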